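Student: How high is the barrier in this step, and what does its transition state look like?

Tutor: Start with what the forecaster could see: the reaction as drawn, `C[O:7][C:5](C)(O)[NH:6][OH:1]>>C[O:7][NH:6][C:5](C)(O)[OH:1]`, together with the bonds that change, the level and the medium. It could see no number of the calculation, so everything it said came from the drawing alone. Let us read that drawing. In the reactant, C5 carries a methyl group, a hydroxyl group, the methoxy oxygen O7 and the nitrogen N6, and N6 carries the hydroxyl oxygen O1. In the product, O1 sits on C5 and O7 sits on N6. Two bonds form, N6-O7 and C5-O1, and two break, N6-O1 and C5-O7. C5, N6, O1 and O7 are the four atoms of the ring at the transition state.

Now follow the forecaster. The forecaster reasoned that an exchange of two groups across one bond would have no good way to stabilise the crossing structure. It reasoned that the electrons would have to rearrange around a ring of only four atoms. The forecaster argued that the weak nitrogen-oxygen bonds would help a little. It thought that the groups on C5 and the lone pair on N6 should support some partial positive character. The forecaster concluded that these aids would lower the cost somewhat and would still leave a difficult crossing. For the geometry, the forecaster reasoned that the two ends of the path would lie close in energy, so the transition state should lie roughly midway. It pictured both oxygens bridging the carbon-nitrogen bond. It expected both nitrogen-oxygen distances to be stretched at the saddle point, with N6-O7 a little longer than N6-O1.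

Now we can turn to the calculation, beginning with the energies. Energies are given in electronic energy at M06-2X/def2-TZVP//B3LYP-D3(BJ)/def2-SVP in the gas phase, unless something else is named, and a barrier is counted from the minimum at the reactant end of the path. With the saddle point and the minima on both sides kept as optimised at B3LYP-D3(BJ)/def2-SVP, the barrier in electronic energy above the minimum at the reactant end of the path in the gas phase comes to 68.3 kcal/mol at B3LYP-D3(BJ)/def2-SVP, 76.1 kcal/mol at ωB97M-V/def2-TZVP and 82.9 kcal/mol at M06-2X/def2-TZVP. The blind forecast of 45.0 kcal/mol for the barrier in electronic energy above the minimum at the reactant end of the path at M06-2X/def2-TZVP//B3LYP-D3(BJ)/def2-SVP in the gas phase was 37.9 kcal/mol too low. Between the two ends of the step, the calculation has a reaction energy of -2.8 kcal/mol in electronic energy between the minima at the two ends of the path at M06-2X/def2-TZVP//B3LYP-D3(BJ)/def2-SVP in the gas phase.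

Next, the saddle point itself, which carries a single imaginary frequency of 735i cm-1. The motion over it involves all four bonds. Of the stretching of the four forming and breaking bonds in the imaginary mode, N6-O1 makes up 28%. Of the stretching of the four forming and breaking bonds in the imaginary mode, N6-O7 makes up 25%. On the forming side at nitrogen, the optimised structure has N6-O7 measuring 1.95 Å at the transition state. The forecast of 1.95 Å for N6-O7 was exactly right, which counts as a hit. On the breaking side at nitrogen, the reactant end has N6-O1 measuring 1.42 Å at the reactant end of the path, and the saddle point has N6-O1 measuring 1.89 Å at the transition state. The forecast of 1.85 Å for N6-O1 was 0.04 Å too short, which counts as a hit. Moving over to carbon, the saddle point has C5-O1 measuring 2.04 Å and C5-O7 measuring 2.07 Å. For comparison, the ends of the path have C5-O1 measuring 1.41 Å at the product end of the path and C5-O7 measuring 1.41 Å at the reactant end of the path.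

Lengths alone leave open how far each bond has come, so we also need bond orders and charges. Bond orders are Wiberg bond orders in the IAO basis and charges are IAO charges, at B3LYP-D3(BJ)/def2-SVP. Look at the oxygens: the calculation has O1 with a charge of -0.46 e at the reactant end of the path and O1 with a charge of -0.63 e at the transition state. Its values for the methoxy oxygen are O7 with a charge of -0.40 e at the reactant end of the path and O7 with a charge of -0.52 e at the transition state.

Now the bonds, pair by pair. Among the forming pair, the bond order of N6-O7 at the transition state, 0.38, is larger than that of C5-O1, 0.24. Among the breaking pair, the bond order of N6-O1 at the transition state, 0.46, is larger than that of C5-O7, 0.21. In terms of progress, C5-O7 has made 79% of its change in bond order at the transition state, and N6-O1 has made 56% of its change in bond order. On the forming side, N6-O7 has made 37% of its change in bond order, and C5-O1 has made 23% of its change in bond order. Along the path N6-O7 lags behind C5-O7, and along the path C5-O1 lags behind C5-O7. Along the path the bonds change in one stage. On average the four forming and breaking bonds stand at 49% of their change in bond order at the transition state. The blind forecast that the transition state would be central holds: this is a central transition state.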